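`[BH3-:4][NH3+:9].C[C:1](CC1OCCO1)=[O:5]>>[BH2:4][NH2:9].C[C@@H:1](CC1OCCO1)[OH:5]`

`[BH3-:4][NH3+:9].CC(C)CC[C:1](C)=[O:5]>>[BH2:4][NH2:9].CC(C)CC[C@@H:1](C)[OH:5]`

One class holds both reactions shown: taken from left to right as drawn, either one is a transfer of two hydrogens from an amine borane to a carbonyl group.

The 1,3-dioxolan-2-yl member and the isobutyl member have the same amine borane on the left-hand side, with three hydrogens and a formal charge on each of B4 and N9. Beside it stands a ketone whose carbonyl carbon C1 bears a methyl group and a methylene carbon. On the right-hand side of each reaction stand an alcohol, with the former H4 on C1 and the former H9 on O5, and an uncharged molecule of B4 and N9 with two hydrogens on each atom. The new bonds on the right-hand side are H4-C1 and H9-O5; the bonds that are gone are B4-H4 and H9-N9. C1-O5 drops to a single bond. The one group that differs is the substituent on the methylene carbon. In the 1,3-dioxolan-2-yl member it is a five-membered ring with two oxygens, attached through the carbon between them; in the isobutyl member it is a branched chain of four carbons, attached through its methylene end. On both sides of both reactions this group sits further off from the atoms whose bonds change: it stands on the methylene carbon, and that carbon is bonded to C1.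

The same structures, those optimised at B3LYP-D3(BJ)/def2-SVP, are used at both levels; both reaction energies are defined alike: the difference between the separate, relaxed molecules of the two sides, with the left-hand side subtracted; a difference of 1.0 kcal/mol or less is too close to call; above that, the lower reaction energy is the more negative or less positive one; the four reaction energies are electronic energies, computed for the gas phase. Taken at B3LYP/def2-SVP, the reaction energy is -20.5 kcal/mol in the 1,3-dioxolan-2-yl member's case and -17.3 kcal/mol in the isobutyl member's; the 1,3-dioxolan-2-yl member's reaction energy is the lower of the two, by 3.2 kcal/mol. At B3LYP-D3(BJ)/def2-SVP the 1,3-dioxolan-2-yl member shows a reaction energy of -21.0 kcal/mol, the isobutyl member one of -17.6 kcal/mol; the difference comes to 3.4 kcal/mol, and the lower value belongs to the 1,3-dioxolan-2-yl member. The isobutyl member's reaction energy less the 1,3-dioxolan-2-yl member's equals the energy of an exchange on paper, in which the isobutyl member's reaction runs forwards and the 1,3-dioxolan-2-yl member's backwards. The 1,3-dioxolan-2-yl member's reaction energy shifts by -0.5 kcal/mol between B3LYP/def2-SVP and B3LYP-D3(BJ)/def2-SVP; the isobutyl member's shifts by -0.3 kcal/mol; that takes the difference from +3.2 kcal/mol to +3.4 kcal/mol: a change of 0.2 kcal/mol. Within the class (271 counted pairs from 249 reactions), by size, reaction energies shift by 0.5 kcal/mol in the median and differences change by 0.3 kcal/mol; eight in ten differences change by no more than 0.6 kcal/mol; 202 pairs can be ranked at B3LYP/def2-SVP, and at B3LYP-D3(BJ)/def2-SVP the ranking is unchanged in 187, reversed in none and lost, as too close, in 15; that count includes this pair. If the pair is a new one of this class, the difference at B3LYP-D3(BJ)/def2-SVP can be put equal to the one at B3LYP/def2-SVP, a rule that is off by 0.6 kcal/mol or less eight times out of ten; the ranking is kept in 187 of 202 ranked pairs; one reaction energy alone shifts by 0.5 kcal/mol in the median, more than the 0.3 kcal/mol of a difference but short of double; whether either level is right in itself, these counts do not say. In this pair the difference changes by 0.2 kcal/mol, within the rule's 0.6 kcal/mol; and the 1,3-dioxolan-2-yl member keeps the lower reaction energy from B3LYP/def2-SVP to B3LYP-D3(BJ)/def2-SVP.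

How often such an estimate holds was counted on some computed cases of the class; for further cases it may hold less often.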